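Start with the structures: `COC(=O)C[N+:4](=[CH2:3])[O-:6].[CH2:7]=[CH2:2]>>COC(=O)C[N:4]1[CH2:3][CH2:7][CH2:2][O:6]1`. On the left, C3 is a bare methylene end, double-bonded to N4, and N4 carries a formal positive charge. O6 is bonded to N4 and carries a formal negative charge. The third substituent on N4 is a methylene group, and that methylene group holds the methyl ester group. C7 and C2 are the two carbons of ethene, and each bears hydrogens alone. Of all the atoms that react, then, N4 is the one with a substituent that is larger than hydrogen or oxygen.

Which bonds must change? C3-C7 forms and O6-C2 forms. C3-N4 drops to a single bond, and so does C7-C2. On the right, N4, C3, C7, C2 and O6 make a five-membered ring, and the formal charges are gone. As drawn, from left to right, this step is a 1,3-dipolar cycloaddition of a nitrone to an alkene.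

Where do the structures behind the energies come from? The saddle point and the minima on both sides were optimised at B3LYP-D3(BJ)/def2-SVP, and every further level here is a single point on those structures. At the saddle point the reacting atoms form a ring of five atoms.

That leaves the open questions. How far does the barrier differ from level to level? How high is it at each level? And what does the reaction energy come to at each?

The shifts settle the first question. Unless something else is named, barriers are counted from the separated molecules and given in electronic energy, in the gas phase, at B3LYP-D3(BJ)/def2-SVP. Keep the basis set of the geometry's own level and take plain B3LYP as the next entry: with B3LYP-D3(BJ)/def2-SVP as the reference, B3LYP/def2-SVP//B3LYP-D3(BJ)/def2-SVP gives a barrier, counted from the separated molecules, that is 5.4 kcal/mol higher, in electronic energy in the gas phase. Now change the basis set alone: with B3LYP-D3(BJ)/def2-SVP as the reference, B3LYP-D3(BJ)/6-31G(d)//B3LYP-D3(BJ)/def2-SVP moves the barrier, counted from the separated molecules, by no more than 1.0 kcal/mol, in electronic energy in the gas phase: the two values count as about the same. Keep that basis set and change the method: with B3LYP-D3(BJ)/def2-SVP as the reference, M06-2X/6-31G(d)//B3LYP-D3(BJ)/def2-SVP moves the barrier, counted from the separated molecules, by no more than 0.9 kcal/mol, in electronic energy in the gas phase: the two values count as about the same. Next, pair the basis set of the geometry's own level with a range-separated method: with B3LYP-D3(BJ)/def2-SVP as the reference, ωB97X-D/def2-SVP//B3LYP-D3(BJ)/def2-SVP gives a barrier, counted from the separated molecules, that is 2.5 kcal/mol higher, in electronic energy in the gas phase. That same method with a different basis set completes the series: with B3LYP-D3(BJ)/def2-SVP as the reference, ωB97X-D/6-311+G(d,p)//B3LYP-D3(BJ)/def2-SVP gives a barrier, counted from the separated molecules, that is 4.9 kcal/mol higher, in electronic energy in the gas phase.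

How high is the barrier, then? The reference point is a barrier that comes to 5.9 kcal/mol in electronic energy above the separated molecules at B3LYP-D3(BJ)/def2-SVP in the gas phase. In the order of the shifts, the calculation next has a barrier that comes to 11.3 kcal/mol in electronic energy above the separated molecules at B3LYP/def2-SVP//B3LYP-D3(BJ)/def2-SVP in the gas phase. Then comes a barrier that comes to 4.9 kcal/mol in electronic energy above the separated molecules at B3LYP-D3(BJ)/6-31G(d)//B3LYP-D3(BJ)/def2-SVP in the gas phase. The step then shows a barrier that comes to 6.8 kcal/mol in electronic energy above the separated molecules at M06-2X/6-31G(d)//B3LYP-D3(BJ)/def2-SVP in the gas phase. Next stands a barrier that comes to 8.4 kcal/mol in electronic energy above the separated molecules at ωB97X-D/def2-SVP//B3LYP-D3(BJ)/def2-SVP in the gas phase. The series closes on a barrier that comes to 10.8 kcal/mol in electronic energy above the separated molecules at ωB97X-D/6-311+G(d,p)//B3LYP-D3(BJ)/def2-SVP in the gas phase.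

Now the reaction energies, in the same order. The reference point is a reaction energy that comes to -34.6 kcal/mol in electronic energy between the separate, relaxed molecules of the two sides at B3LYP-D3(BJ)/def2-SVP in the gas phase. Beside it stands a reaction energy that comes to -28.5 kcal/mol in electronic energy between the separate, relaxed molecules of the two sides at B3LYP/def2-SVP//B3LYP-D3(BJ)/def2-SVP in the gas phase. Then comes a reaction energy that comes to -37.5 kcal/mol in electronic energy between the separate, relaxed molecules of the two sides at B3LYP-D3(BJ)/6-31G(d)//B3LYP-D3(BJ)/def2-SVP in the gas phase. The step then shows a reaction energy that comes to -45.3 kcal/mol in electronic energy between the separate, relaxed molecules of the two sides at M06-2X/6-31G(d)//B3LYP-D3(BJ)/def2-SVP in the gas phase. Next stands a reaction energy that comes to -40.7 kcal/mol in electronic energy between the separate, relaxed molecules of the two sides at ωB97X-D/def2-SVP//B3LYP-D3(BJ)/def2-SVP in the gas phase. The series closes on a reaction energy that comes to -35.5 kcal/mol in electronic energy between the separate, relaxed molecules of the two sides at ωB97X-D/6-311+G(d,p)//B3LYP-D3(BJ)/def2-SVP in the gas phase.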